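The bonds at stake are named by the labels in `COC(=O)[C@@H]1[C@@H]([N+](=O)[O-])[C@@H:6]2[N:7]=[N:8][C@H:9]1[CH:2]=[N:1]2>>COC(=O)[C@@H]1[C@@H]([N+](=O)[O-])[CH:6]=[N:1][CH:2]=[CH:9]1.[N:8]#[N:7]`. Two bonds break, C9-N8 and N7-C6, and no bond forms between atoms that were apart. C6 and C9 are the bridgehead carbons of the bicycle. Three bridges link them: N7 and N8 in one, N1 and C2 in another, and the two carbons with the nitro group and the ester group in the third.

What happens to the bonds that stay? N8-N7, drawn double, rises to a triple bond, and N7 and N8 leave as dinitrogen. C9-C2 rises to a double bond, C6-N1 rises to a double bond, and N1-C2 drops to a single bond. The ring that remains in `COC(=O)[C@H]1C=CN=C[C@@H]1[N+](=O)[O-]` has six members, one of them a nitrogen, with the ester group and the nitro group on neighbouring carbons. The step drawn here, read from left to right, is a retro-Diels-Alder loss of dinitrogen from the bicyclic adduct of an azine and an alkene.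

How high is the saddle point on the way from the bicycle to these two products? What follows is electronic energy at ωB97M-V/def2-TZVP on geometries from B3LYP-D3(BJ)/def2-SVP in the gas phase wherever nothing else is named, with each barrier counted from the reactant at its lowest located minimum. The bicycle `COC(=O)[C@@H]1[C@@H]([N+](=O)[O-])[C@H]2N=C[C@@H]1N=N2` faces a barrier in electronic energy above the reactant at its lowest located minimum at ωB97M-V/def2-TZVP//B3LYP-D3(BJ)/def2-SVP in the gas phase that comes to 10.2 kcal/mol.

From where is that height counted? This step starts from one molecule, and the lowest minimum of that molecule is one starting point. The minimum at the reactant end of the path is a starting point of its own. Counted from there, the loss of dinitrogen has a barrier in electronic energy above the minimum at the reactant end of the path at ωB97M-V/def2-TZVP//B3LYP-D3(BJ)/def2-SVP in the gas phase that comes to 10.2 kcal/mol.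

What do other levels of theory make of this saddle point? The geometries stay as they are, and each level puts its own energy on them. Side by side, The barrier in electronic energy above the reactant at its lowest located minimum in the gas phase, always with the saddle point and the minima on both sides as optimised at B3LYP-D3(BJ)/def2-SVP, comes to 6.8 kcal/mol at B3LYP-D3(BJ)/def2-SVP, 6.4 kcal/mol at B3LYP/6-31G(d), 9.8 kcal/mol at M06-2X/6-31G(d), 10.3 kcal/mol at ωB97X-D/def2-TZVP and 10.2 kcal/mol at ωB97M-V/def2-TZVP.

How far does each level move from the level of the geometry itself? Three comparisons can be drawn for the saddle point of this nitrogen loss. The opening one is this: set against B3LYP-D3(BJ)/def2-SVP, B3LYP/6-31G(d)//B3LYP-D3(BJ)/def2-SVP moves the barrier, counted from the reactant at its lowest located minimum, by 0.4 kcal/mol, which counts as about the same, both in electronic energy in the gas phase. Next, set against B3LYP-D3(BJ)/def2-SVP, M06-2X/6-31G(d)//B3LYP-D3(BJ)/def2-SVP raises the barrier, counted from the reactant at its lowest located minimum, by 3.0 kcal/mol, both in electronic energy in the gas phase. Then, set against B3LYP-D3(BJ)/def2-SVP, ωB97X-D/def2-TZVP//B3LYP-D3(BJ)/def2-SVP raises the barrier, counted from the reactant at its lowest located minimum, by 3.5 kcal/mol, both in electronic energy in the gas phase.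

Where does the step lead, once the ring of six and dinitrogen stand apart?

The step shows a reaction energy in electronic energy between the minima at the two ends of the path at B3LYP-D3(BJ)/def2-SVP in the gas phase that comes to -34.8 kcal/mol.

It also shows a reaction energy in electronic energy between the minima at the two ends of the path at ωB97M-V/def2-TZVP//B3LYP-D3(BJ)/def2-SVP in the gas phase that comes to -35.5 kcal/mol.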